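`Fc1ccccc1[C:5]#[N+:2][S-:4].c1coc([C:1]#[CH:7])n1`

The bonds to be made are C5-C7 and S4-C1, and what has to be given up is the triple bond at C5-N2 and the one at C7-C1: `Fc1ccccc1[C:5]#[N+:2][S-:4].c1coc([C:1]#[CH:7])n1>>Fc1ccccc1-[c:5]1[n:2][s:4][c:1](-c2ncco2)[cH:7]1`. As drawn, from left to right, this step is a 1,3-dipolar cycloaddition of a nitrile sulfide to an alkyne.

The nitrile sulfide `Fc1ccccc1[C:5]#[N+:2][S-:4]` is a chain of three atoms, C5, N2 and S4, with a triple bond between C5 and N2 and a single bond between N2 and S4. N2 carries a formal positive charge and S4 a formal negative one. C5 bears a benzene ring, and the ring carbon next to the point of attachment holds a fluorine atom. The alkyne `c1coc([C:1]#[CH:7])n1` has its triple bond between C1 and C7. C7 is the terminal carbon and carries a hydrogen atom. C1 carries an oxazole ring, joined through the ring carbon that lies between the ring oxygen and the ring nitrogen. In the product `Fc1ccccc1-[c:5]1[n:2][s:4][c:1](-c2ncco2)[cH:7]1` the new bonds pair C5 with C7 and S4 with C1, and a five-membered ring of C5, N2, S4, C1 and C7 closes. Within that ring N2 and S4 are bonded to each other, and C7 lies between C5 and C1. C5-N2 and C7-C1 are drawn there as ring bonds. N2 and S4 carry no formal charge in the product.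

The barriers told here are electronic energies, all at B3LYP-D3(BJ)/def2-SVP; as its zero a barrier has the separated molecules; no structure was relaxed in a solvent model: each such model acts on the gas-phase geometries as they are. This step's barrier is 4.6 kcal/mol in the gas phase and 6.3 kcal/mol in a conductor-like polarizable continuum model of toluene, a shift of +1.7 kcal/mol with the change of medium. In the class as counted, 413 steps, the median shift of the barrier is +1.3 kcal/mol; eight of ten lie between +1.0 kcal/mol and +2.0 kcal/mol; this step belongs to those counted and lies within that span. For a further step that belongs to this class, to get the barrier in the conductor-like model of toluene, add 1.3 kcal/mol to the one in the gas phase; the margin that goes with the estimate is 0.7 kcal/mol, the span's greatest distance from the median; the margin takes up the spread of the shift: how near a continuum model comes to a real solvent is another matter; at 0.7 kcal/mol the margin is over half of the median's 1.3 kcal/mol: the rule says which way the barrier shifts rather than how far. Worked through for this step, 4.6 kcal/mol plus 1.3 kcal/mol equals 5.9 kcal/mol, while the conductor-like model of toluene gives 6.3 kcal/mol, so that 0.4 kcal/mol lies between the two, inside the margin; without the 1.3 kcal/mol of the rule the gap is 1.7 kcal/mol.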